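`Clc1ccc([N:9]=[N+:8]=[N-:3])cc1.C[C:4](C)=[CH:2][N+](=O)[O-]`

Start with the drawing and with what sits on each reacting atom. The azide is a chain of three nitrogens, N9, N8 and N3, and N9 carries a benzene ring with a chlorine on the position opposite. In the alkene, C2 carries the nitro group and one hydrogen, while C4 carries two methyl groups. The reaction as drawn is `Clc1ccc([N:9]=[N+:8]=[N-:3])cc1.C[C:4](C)=[CH:2][N+](=O)[O-]>>C[C:4]1(C)[N:3]=[N:8][N:9](c2ccc(Cl)cc2)[C@H:2]1[N+](=O)[O-]`.

As drawn, from left to right, this step is a 1,3-dipolar cycloaddition of an azide to an alkene.

Two bonds form, N9-C2 and N3-C4, and the product carries a ring of five atoms: C2, C4, N3, N8 and N9. C2-C4 drops to a single bond, and N9-N8 drops to a single bond. The nitro group stays on C2 and the two methyl groups stay on C4.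

The saddle point and the minima on both sides were optimised at B3LYP-D3(BJ)/def2-SVP, and every other level here is a single point on those geometries. Here the level is B3LYP-D3(BJ)/def2-SVP in the gas phase, energies are told in electronic energy and a barrier is measured from the separated molecules, save where something else is named. How high is the barrier to this saddle point? How far does that number differ from level to level? And how much energy separates the two sides of the step at each level?

The shifts come first, taken one functional after another, and one basis set after another within a functional. With B3LYP-D3(BJ)/def2-SVP as the reference, M06-2X/6-311+G(d,p)//B3LYP-D3(BJ)/def2-SVP gives a barrier, counted from the separated molecules, that is 4.4 kcal/mol higher, in electronic energy in the gas phase. Next, for the other basis set, with B3LYP-D3(BJ)/def2-SVP as the reference, M06-2X/6-31G(d)//B3LYP-D3(BJ)/def2-SVP gives a barrier, counted from the separated molecules, that is 3.2 kcal/mol higher, in electronic energy in the gas phase. Turning to another functional, with B3LYP-D3(BJ)/def2-SVP as the reference, PBE0-D3(BJ)/def2-SVP//B3LYP-D3(BJ)/def2-SVP moves the barrier, counted from the separated molecules, by no more than 0.1 kcal/mol, in electronic energy in the gas phase: the two values count as about the same. Then, with B3LYP-D3(BJ)/def2-SVP as the reference, ωB97M-V/def2-TZVP//B3LYP-D3(BJ)/def2-SVP gives a barrier, counted from the separated molecules, that is 6.1 kcal/mol higher, in electronic energy in the gas phase. Finally, with B3LYP-D3(BJ)/def2-SVP as the reference, ωB97X-D/6-311+G(d,p)//B3LYP-D3(BJ)/def2-SVP gives a barrier, counted from the separated molecules, that is 5.6 kcal/mol higher, in electronic energy in the gas phase.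

That leaves the barriers themselves, with the reference level at the head of the row. Level after level on the same structures (the saddle point and the minima on both sides, from B3LYP-D3(BJ)/def2-SVP), the barrier in electronic energy above the separated molecules in the gas phase reads 14.0 kcal/mol at B3LYP-D3(BJ)/def2-SVP, 18.4 kcal/mol at M06-2X/6-311+G(d,p), 17.2 kcal/mol at M06-2X/6-31G(d), 13.9 kcal/mol at PBE0-D3(BJ)/def2-SVP, 20.1 kcal/mol at ωB97M-V/def2-TZVP and 19.6 kcal/mol at ωB97X-D/6-311+G(d,p).

Now the two ends of the step, with the azide and the alkene on one side and the ring on the other. The calculation puts the ring product at a reaction energy of -28.8 kcal/mol at B3LYP-D3(BJ)/def2-SVP in the gas phase, in electronic energy, between the separate, relaxed molecules of the two sides. With the first single point, the step stands at a reaction energy of -33.9 kcal/mol at M06-2X/6-311+G(d,p)//B3LYP-D3(BJ)/def2-SVP in the gas phase, in electronic energy, between the separate, relaxed molecules of the two sides. The other basis set shows a reaction energy of -36.1 kcal/mol at M06-2X/6-31G(d)//B3LYP-D3(BJ)/def2-SVP in the gas phase, in electronic energy, between the separate, relaxed molecules of the two sides. The next functional brings a reaction energy of -36.1 kcal/mol at PBE0-D3(BJ)/def2-SVP//B3LYP-D3(BJ)/def2-SVP in the gas phase, in electronic energy, between the separate, relaxed molecules of the two sides. Then comes a reaction energy of -33.4 kcal/mol at ωB97M-V/def2-TZVP//B3LYP-D3(BJ)/def2-SVP in the gas phase, in electronic energy, between the separate, relaxed molecules of the two sides. The row closes with a reaction energy of -33.1 kcal/mol at ωB97X-D/6-311+G(d,p)//B3LYP-D3(BJ)/def2-SVP in the gas phase, in electronic energy, between the separate, relaxed molecules of the two sides.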